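The question: which bonds change in the step `C1CC1[N+:8](=[CH2:5])[O-:2].C/[CH:4]=[N:3]/C>>C[C@H:4]1[CH2:5][N:8](C2CC2)[O:2][N:3]1C`, how far have they come at its transition state, and how high is its barrier?

C5-C4 and O2-N3 are the two bonds that must form. C5-N8 drops to a single bond, and C4-N3 drops to a single bond. The step drawn here, read from left to right, is a 1,3-dipolar cycloaddition of a nitrone to an imine. This way round is computed here as a rival to the other one; whether partners of these two kinds take it in an experiment is not said here. Partner A is `[CH2:5]=[N+:8]([O-:2])C1CC1`, which bears O2, C5 and N8, and partner B is `C/[CH:4]=[N:3]/C`, which bears N3 and C4. In partner A, N8 carries the formal positive charge and a cyclopropyl ring, O2 carries the formal negative charge, and C5 is a methylene end. In partner B, C4 carries a methyl group and N3 carries a methyl group. Closing both new bonds gives the five-membered ring of `C[C@H:4]1[CH2:5][N:8](C2CC2)[O:2][N:3]1C`, whose ring atoms are C4, C5, N8, O2 and N3. Three matters are open: how far has each new bond come at the saddle point, which partner gives electrons, and what does the step cost?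

By bond order is meant the Wiberg bond order in the IAO basis, by charge the IAO charge, at B3LYP-D3(BJ)/def2-SVP. At the transition state, exo in the calculation, the reacting atoms form a ring of five atoms. How long are the new bonds there? The optimised structure has C5-C4 at 1.89 Å and O2-N3 at 2.20 Å at the transition state. The finished ring has C5-C4 at 1.55 Å at the product end of the path and O2-N3 at 1.46 Å. Which of the two has come further? At the transition state, C5-C4 is further along than O2-N3. In terms of progress, C5-C4 has made 59% of its change in bond order at the transition state, and O2-N3 has made 36% of its change in bond order. Among the bonds already drawn in the partners, the calculation has C5-N8 with a bond order of 1.24, C4-N3 with a bond order of 1.41 and N8-O2 with a bond order of 1.29. Where does this point lie between the two ends? The saddle point is central, and on average the two forming bonds stand at 47% of their change in bond order at the transition state. Is there a stop on the way between the partners and the ring? The path has a single stage. For the balance between the two new bonds, the calculation assigns a synchronicity of 0.75 at the transition state.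

Which partner gives electrons? Partner A has given up 0.08 e of charge at the transition state, and partner B has taken up 0.08 e of charge at the transition state. The path starts with O2 with a charge of -0.50 e at the reactant end of the path and reaches O2 with a charge of -0.37 e at the transition state.

Now the cost. Unless something else is named, an energy here is an electronic energy with zero-point energy at ωB97X-D/def2-SVP on geometries from B3LYP-D3(BJ)/def2-SVP in the gas phase, and a barrier is counted from the complex of the two partners. How high is the barrier? The calculation arrives at a barrier of 31.2 kcal/mol in electronic energy with zero-point energy above the complex of the two partners at ωB97X-D/def2-SVP//B3LYP-D3(BJ)/def2-SVP in the gas phase. What does it take to bend each partner into shape, and what do the bent partners return to each other? In the breakdown of the calculation, the 22.6 kcal/mol of electronic energy to distort partner A, the 18.3 kcal/mol of electronic energy to distort partner B and the electronic interaction energy of -16.4 kcal/mol between them add up to the barrier of 24.5 kcal/mol in electronic energy above the separated molecules at B3LYP-D3(BJ)/def2-SVP in the gas phase. Where does the step end? The path closes with a reaction energy in electronic energy with zero-point energy between the minima at the two ends of the path at ωB97X-D/def2-SVP//B3LYP-D3(BJ)/def2-SVP in the gas phase that comes to 9.1 kcal/mol.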